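`CC(=O)c1ccc([C:9]#[N+:7][CH-:6][C:4](C)=[CH2:2])cc1`

The bond to be made is C9-C2, and no bond has to be broken outright, in `CC(=O)c1ccc([C:9]#[N+:7][CH-:6][C:4](C)=[CH2:2])cc1>>CC(=O)c1ccc([C:9]2=[N:7][CH:6]=[C:4](C)[CH2:2]2)cc1`. The step drawn here, read from left to right, is a 1,5-electrocyclisation of a C-vinyl nitrile ylide.

What stands on the reactant side? A benzene ring carries an acetyl group and, para to it, the open chain of the reacting atoms. C9 is the chain atom on the benzene ring, and a triple bond joins it to N7, which bears the formal positive charge. N7 is bonded to C6, a carbon with one hydrogen and the formal negative charge. C6 is bonded to C4, and C4 bears a methyl group and a double bond to C2, the methylene end of the chain.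

What stands on the product side? A neutral molecule with a five-membered ring that holds one nitrogen atom and four carbon atoms. The benzene ring with its acetyl group is a substituent on that ring. No formal charge remains on N7 or C6.

Which drawn bonds differ between the two sides? C9-C2 closes the ring. C9-N7 is triple in the reactant and double in the product. C6-C4 rises to a double bond. C4-C2 drops to a single bond.

What sits at the two ends of the new bond? C9 carries the benzene ring and no hydrogen. C2 carries two hydrogens. The methyl group of the ring stands on C4, the neighbour of C2.

Electronic energies in the gas phase are used throughout; reaction energies are differences between the reactant and the product, each at its lowest located minimum; both levels are run on one set of geometries, from B3LYP-D3(BJ)/def2-SVP. This step's reaction energy reads -43.4 kcal/mol at B3LYP-D3(BJ)/def2-SVP and -41.5 kcal/mol at B3LYP-D3(BJ)/def2-TZVP; the shift is +1.9 kcal/mol. Within the class, over 99 counted steps, the same change of level shifts the reaction energy by +1.2 kcal/mol in the median, by +0.6 kcal/mol to +1.9 kcal/mol in eight of ten; this step is among those counted and lies at the upper end of that span. Given a further step of the class, add 1.2 kcal/mol to its reaction energy at B3LYP-D3(BJ)/def2-SVP to estimate the one at B3LYP-D3(BJ)/def2-TZVP, with a margin of 0.7 kcal/mol, that span's farthest reach from its median; what the margin covers is the shift's spread among the counted steps, not the error of either level. On this step: -43.4 kcal/mol plus 1.2 kcal/mol gives -42.2 kcal/mol, against -41.5 kcal/mol at B3LYP-D3(BJ)/def2-TZVP, a gap of 0.7 kcal/mol, inside the margin. On the same geometries the more reliable ωB97M-V/def2-TZVP gives this step a reaction energy of -51.0 kcal/mol.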